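Which groups sit on or next to the reacting atoms of `COC(=O)[C@:2]12[CH:1]=[CH:4][C@H:8]([CH2:7][CH2:9]1)[C:10](C#N)=[C:11]2C#N>>COC(=O)[c:2]1[cH:1][cH:4][cH:8][c:10](C#N)[c:11]1C#N.[CH2:7]=[CH2:9]`?

As drawn, from left to right, this step is a retro-Diels-Alder loss of an alkene from a bicyclooctadiene to an arene.

C2 and C8 are the two bridgehead atoms of the reactant `COC(=O)[C@:2]12[CH:1]=[CH:4][C@H:8]([CH2:7][CH2:9]1)[C:10](C#N)=[C:11]2C#N`. C2 carries the methyl ester group, and its ring neighbours are C1, C9 and C11. C8 carries one hydrogen, and its ring neighbours are C4, C7 and C10.

What joins these two bridgeheads? Three bridges do. The first runs through C1 and C4, two carbons joined by a double bond and bearing one hydrogen each, with C1 attached to C2 and C4 attached to C8. The second runs through C11 and C10, also joined by a double bond, and each of these carbons bears a cyano group; C11 is attached to C2 and C10 to C8. The third runs through C9 and C7, two methylene carbons joined by a single bond, with C9 attached to C2 and C7 attached to C8.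

Which bonds are cut? C2-C9 breaks, and C8-C7 breaks. These two bonds tie the methylene bridge to the bridgeheads, one at the ester-bearing carbon and one at the hydrogen-bearing carbon.

What becomes of the methylene bridge? C7-C9 rises to a double bond, and C7 and C9 leave as the alkene `C=C`.

What becomes of the other six carbons? C2, C1, C4, C8, C10 and C11 make up the ring of the arene `COC(=O)[c:2]1[cH:1][cH:4][cH:8][c:10](C#N)[c:11]1C#N`. C2-C1, C2-C11, C4-C8 and C8-C10, single in the reactant, gain double-bond character. C1-C4 and C10-C11, double in the reactant, become bonds of the arene ring.

Every barrier is taken from the reactant at its lowest located minimum; a solvent model enters by single points alone, on the geometries optimised in the gas phase; the level is B3LYP-D3(BJ)/def2-SVP throughout, and the kind of energy is electronic.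

In the gas phase this step's barrier is 28.6 kcal/mol; in a conductor-like polarizable continuum model of acetonitrile it is 27.1 kcal/mol, a shift of -1.5 kcal/mol with the change of medium.

Looking at all 158 counted steps of this class, this change of medium moves the barrier by -0.7 kcal/mol in the median; -1.2 kcal/mol to -0.1 kcal/mol covers eight of ten steps; this step belongs to those counted and lies below that span.

Where a further step of this class comes in, the barrier in the gas phase less 0.7 kcal/mol serves as the estimate of the one in the conductor-like model of acetonitrile; that estimate has a margin of 0.6 kcal/mol (so far does the span reach from its median); such a margin leaves the continuum model's own error aside; with 0.6 kcal/mol of margin on 0.7 kcal/mol, eight cases of ten share the sign of the shift, while its size runs from -1.2 kcal/mol to -0.1 kcal/mol.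

With this step's own numbers the rule reads 28.6 kcal/mol less 0.7 kcal/mol, or 27.9 kcal/mol; in the conductor-like model of acetonitrile the calculation finds 27.1 kcal/mol; the two lie 0.8 kcal/mol apart, outside the margin; without the 0.7 kcal/mol of the rule the gap is 1.5 kcal/mol. This step's gas-phase barrier is better taken from ωB97M-V/def2-TZVP, which on the same geometries gives 35.6 kcal/mol.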